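`CC(C)(C)[C@@H:1]1[CH2:5][C@H:7]2[CH:2]=[CH:10][C@@H:3]1[CH:8]=[CH:9]2>>CC(C)(C)[CH:1]=[CH2:5].[cH:7]1[cH:2][cH:10][cH:3][cH:8][cH:9]1`

`N#CC[C@@H:1]1[CH2:5][C@H:7]2[CH:2]=[CH:10][C@@H:3]1[CH:8]=[CH:9]2>>N#CC[CH:1]=[CH2:5].[cH:7]1[cH:2][cH:10][cH:3][cH:8][cH:9]1`

One class holds both reactions shown: taken from left to right as drawn, either one is a retro-Diels-Alder loss of an alkene from a bicyclooctadiene to an arene.

The tert-butyl member and the cyanomethyl member share one frame on the left-hand side. In that single molecule, the bridgehead atoms C3 and C7 are joined by three bridges: C1 and C5, with C1 bonded to C3 and C5 bonded to C7; C10 and C2, joined by a double bond; and C8 and C9, joined by a double bond. The right-hand side of each reaction holds two molecules, an alkene and benzene. C7-C5 and C3-C1 break, and neither bond exists on the right-hand side. C1-C5 rises to a double bond, the double bond of the alkene. The atoms C7, C2, C10, C3, C8 and C9 make up the benzene ring: C7-C2, C7-C9, C10-C3 and C3-C8 gain double-bond character, and C2-C10 and C8-C9, drawn double on the left-hand side, are ring bonds of benzene on the right-hand side. The one group that is changed sits on C1, an atom whose bonds change, on both sides of each reaction. In the tert-butyl member it is a tert-butyl group, bonded to C1 through its quaternary carbon. In the cyanomethyl member it is a cyanomethyl group, bonded to C1 through its methylene carbon, which carries the cyano group.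

Which member has the lower, that is the more negative, reaction energy is said only for differences above 1.0 kcal/mol; the structures of reactants and products were optimised once, at B3LYP-D3(BJ)/def2-SVP, and both levels use them; one definition serves both members: right-hand side less left-hand side, taken between the separate, relaxed molecules of the two sides; the four reaction energies are electronic energies, computed for the gas phase. Taken at B3LYP-D3(BJ)/def2-SVP, the reaction energy is -8.4 kcal/mol in the tert-butyl member's case and -3.9 kcal/mol in the cyanomethyl member's; the two differ by 4.5 kcal/mol, with the tert-butyl member the lower. The tert-butyl member's reaction energy at ωB97M-V/def2-TZVP amounts to -3.8 kcal/mol, the cyanomethyl member's to 0.6 kcal/mol: the tert-butyl member is lower in reaction energy by 4.4 kcal/mol. On paper, the cyanomethyl member's reaction forwards and the tert-butyl member's backwards add up to an exchange, whose energy is the cyanomethyl member's reaction energy less the tert-butyl member's. From B3LYP-D3(BJ)/def2-SVP to ωB97M-V/def2-TZVP, +4.6 kcal/mol is the shift of the tert-butyl member's reaction energy and +4.5 kcal/mol that of the cyanomethyl member's; that takes the difference from +4.5 kcal/mol to +4.4 kcal/mol: a change of 0.1 kcal/mol. Within the class (130 counted pairs from 110 reactions), one reaction energy shifts by 4.4 kcal/mol and a pair's difference by 0.3 kcal/mol (median sizes); in eight pairs out of ten the difference changes by 0.8 kcal/mol at most; of 70 pairs with a lower member at B3LYP-D3(BJ)/def2-SVP, that member is still the lower at ωB97M-V/def2-TZVP in 57, the other one in none, and the call is too close in 13; this pair is one of the pairs counted for the class. If a pair is a new one of this class, take the difference at ωB97M-V/def2-TZVP to be its value at B3LYP-D3(BJ)/def2-SVP: within 0.8 kcal/mol of that value eight times out of ten; of the 70 ranked pairs the ranking survives in 57; one reaction energy alone shifts by 4.4 kcal/mol in the median, at least double the 0.3 kcal/mol of a difference; the accuracy of either level is not what these counts test. Carried over unchanged, this pair's difference would be off by 0.1 kcal/mol, within the 0.8 kcal/mol allowed; and the tert-butyl member keeps the lower reaction energy from B3LYP-D3(BJ)/def2-SVP to ωB97M-V/def2-TZVP.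

How often such an estimate holds was counted on some computed cases of the class; for further cases it may hold less often.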